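`C[Si](C)(C)/[CH:8]=[CH:1]/[CH2:3][SiH:7](C)C>>C[Si](C)(C)[C@H:8]([SiH:7](C)C)[CH:1]=[CH2:3]`

`CC(C)C/[CH:8]=[CH:1]/[CH2:3][SiH:7](C)C>>CC(C)C[C@H:8]([CH:1]=[CH2:3])[SiH:7](C)C`

As drawn, from left to right, either reaction is a 1,3-silyl shift of an allylsilane.

The trimethylsilyl member and the isobutyl member share one reacting skeleton: a three-carbon allyl chain running C3, C1, C8, with a double bond between C1 and C8 and a dimethylsilyl group on the methylene end. That silicon, Si7, carries two methyl groups and one hydrogen, and it is joined to C3. C1 and C8 each carry one hydrogen, and the alkene is drawn trans. In both reactions Si7-C8 forms and Si7-C3 breaks, so the silicon ends up at the other end of the chain. C1-C8 drops to a single bond and C3-C1 rises to a double bond. The two reactions differ in the group on C8. In the trimethylsilyl member C8 bears a trimethylsilyl group, joined through its silicon; in the isobutyl member C8 bears an isobutyl group, joined through its methylene carbon. This group sits directly on the atom that takes up the new bond to Si7. Each product has a terminal vinyl group, C1 and C3, on C8, which is now a stereocentre carrying hydrogen, Si7 and the varied group. The trimethylsilyl member's product holds two silicon groups on one carbon.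

The geometries come from the gas phase for both media; electronic energy and the level B3LYP-D3(BJ)/def2-SVP apply to every barrier here; the two barriers have the same kind of zero: the reactant at its lowest located minimum; no lower barrier is named where the two lie within 1.0 kcal/mol.

For the trimethylsilyl member the barrier in the gas phase is 48.4 kcal/mol, for the isobutyl member it is 51.3 kcal/mol; the trimethylsilyl member's is the lower by 2.9 kcal/mol.

The trimethylsilyl member's barrier stands at 47.9 kcal/mol and the isobutyl member's at 50.7 kcal/mol in a conductor-like polarizable continuum model of acetonitrile; the trimethylsilyl member's is the lower by 2.8 kcal/mol.

Going from the gas phase to the conductor-like model of acetonitrile, the barrier of the trimethylsilyl member moves by -0.5 kcal/mol, that of the isobutyl member by -0.6 kcal/mol; the gap between the two, counted as the isobutyl member's barrier less the trimethylsilyl member's, changes from +2.9 kcal/mol to +2.8 kcal/mol, by 0.1 kcal/mol.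

Among 257 counted pairs that 198 reactions of the class form, barriers move by 1.1 kcal/mol in the median, gaps by 0.3 kcal/mol, each taken without its sign; in eight of ten pairs the gap moves by 0.9 kcal/mol at most; counted over the 166 pairs whose gap is called in the gas phase: the same order in the conductor-like model of acetonitrile in 160, the other order in none, too close to call in 6; this pair is among those counted.

Should a further pair of this class come up, the gap in the gas phase stands for the gap in the conductor-like model of acetonitrile, give or take 0.9 kcal/mol in eight cases of ten; a single barrier is another matter: its median move, 1.1 kcal/mol, is at least twice the gap's, 0.3 kcal/mol; how true the continuum model is lies outside these numbers.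

With 0.1 kcal/mol, the move of this pair's gap lies within the allowance of 0.9 kcal/mol; the trimethylsilyl member has the lower barrier in the gas phase and in the conductor-like model of acetonitrile alike: the order holds.

How often such an estimate holds was counted on some computed cases of the class; for further cases it may hold less often.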